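Begin with the bonds, and let the drawing set them out for you: `[RhH2+:4]<-1<-2(<-[P:2](C)(C)c3ccccc3[P:5]1(C)C)(<-[OH]C)<-[CH:1](C[C@]1(C)SC(=O)C(C)=C1O)=[CH2:6]2>>[RhH+:4]<-1(<-[OH]C)(<-[P:5](C)(c2c(cccc2)[P:2]1(C)C)C)[C@H:1](C[C@@]1(C)C(O)=C(C(S1)=O)C)[CH3:6]` C6-H4 forms while Rh4-H4 and Rh4-C6 turn into an agostic contact. The source of energies and geometries is OrbMol v2, which is a neural network potential. What sits on the metal before anything moves? In the starting complex Rh4 holds bis(dimethylphosphino)benzene and methanol. You can also read off a second hydrogen on Rh4, one without a label, which keeps its place from start to end. C1 and C6 hold the metal side-on as the alkene, and C6 is its bare end, carrying hydrogens alone. C1 carries a methylene link to a ring that contains sulfur, a carbonyl, a hydroxyl group and two methyl groups, and that ring stays untouched in the drawing. What happens here is an insertion of an alkene into one rhodium-hydrogen bond of a cationic dihydride. Is the alkene in place for H4? At the start the alkene is already lined up with the bond from Rh4 to H4. Now look at the end of the drawing. C1 is bonded to Rh4 on its own, C6 has become a methyl group holding the former H4, and C1 has turned into a stereocentre. Methanol and both phosphorus atoms remain on the metal. What does that picture leave out? At the end H4 and C6 are held by Rh4 in an agostic contact, which the drawing does not show. How far does H4 travel from the metal? At the transition state Rh4-H4 measures 1.63 Å; it is 1.58 Å in the reactant form and 1.84 Å in the product form. And its new partner? In the product form C6-H4 is 1.19 Å. No length is given for C6-H4 at the saddle point, where the method is less sure. What does the metal do with C6? Rh4-C6 moves from 2.27 Å in the reactant form to 2.25 Å in the transition state and to 2.32 Å in the product form. And the alkene bond itself? C1-C6 passes from 1.37 Å in the reactant form to 1.42 Å at the transition state and to 1.49 Å in the product form. What happens at C1? At the saddle point Rh4-C1 is 2.15 Å, in the product form 2.06 Å. In the reactant form the angle C1-Rh4-H4 is about 105°, at the saddle point about 80°, in the product form 70°. And the two phosphorus atoms? In the reactant form Rh4-P2 is 2.34 Å, at the transition state 2.30 Å, in the product form 2.22 Å. Rh4-P5 goes from 2.25 Å in the reactant form to 2.30 Å at the saddle and to 2.35 Å in the product form. Now turn to the energies. OrbMol v2 imitates ωB97M-V/def2-TZVPD; a small network trained at this level on like steps corrected its electronic energies. The whole bears a single positive charge overall, and no counterion was included. Energies are gas-phase electronic energy, counted from the first minimum. The step asks for a barrier of 4.8 kcal/mol. One initial conformer lies behind the barrier. And the two ends against each other? The end lies at 0.0 kcal/mol against the start, which counts as level. What stands outside these figures? Zero-point energy is left out of the electronic energies, and a hydrogen moves in this step. And the other arrangements around the metal? Forms with the ligands rearranged were not computed.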